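`C1[C@H]2C[O:3][CH2:6][C@@H]12`

Two bonds have to break, C6-H6a and C6-H6b, and one bond has to form, H6a-H6b. Both hydrogens stand on the same carbon, so the step is the loss of a hydrogen molecule from a single methylene group. The reactant `C1[C@H]2C[O:3][CH2:6][C@@H]12` is a bicyclic ether in which a five-membered ring holding O3 shares an edge with a three-membered carbon ring. C6 is bonded to O3 on one side and to a carbon of the shared edge on the other. Once the two hydrogens have left as `[H][H]`, C6 keeps only these two neighbours. The product `C1[C@H]2C[O+:3]=[C-:6][C@@H]12` is drawn with a negative formal charge on C6 and a positive one on O3, and O3-C6 rises to a double bond. At the saddle point C6, H6a and H6b make up a ring of three atoms; O3-C6 is the changing bond that lies outside this ring.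

The carbon skeleton and both rings of the reactant stay bonded as drawn. How high is the barrier for such a departure from one carbon? How high does the product pair lie above the ether? And by how much does each number differ when the same structures are evaluated at another level?

For the energies one convention applies: what follows is electronic energy at B3LYP-D3(BJ)/def2-SVP in the gas phase wherever nothing else is named, with each barrier counted from the minimum at the reactant end of the path. For the loss of the hydrogen molecule the calculation finds a barrier in electronic energy above the minimum at the reactant end of the path at B3LYP-D3(BJ)/def2-SVP in the gas phase that comes to 84.1 kcal/mol. The product side, carbon species and hydrogen molecule, is reached with a 72.2 kcal/mol reaction energy in electronic energy between the minima at the two ends of the path at B3LYP-D3(BJ)/def2-SVP in the gas phase.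

The other levels are single points on the structures of the saddle point and of both minima. The first set of single points yields a barrier in electronic energy above the minimum at the reactant end of the path at M06-2X/def2-TZVP//B3LYP-D3(BJ)/def2-SVP in the gas phase that comes to 91.1 kcal/mol. As for the shift, in electronic energy in the gas phase, the change from B3LYP-D3(BJ)/def2-SVP to M06-2X/def2-TZVP//B3LYP-D3(BJ)/def2-SVP raises the barrier, counted from the minimum at the reactant end of the path, by 7.0 kcal/mol. The two ends of the path are then separated by a 71.4 kcal/mol reaction energy in electronic energy between the minima at the two ends of the path at M06-2X/def2-TZVP//B3LYP-D3(BJ)/def2-SVP in the gas phase.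

The second set of single points returns a barrier in electronic energy above the minimum at the reactant end of the path at ωB97M-V/def2-TZVP//B3LYP-D3(BJ)/def2-SVP in the gas phase that comes to 88.3 kcal/mol. For the products it has a 69.8 kcal/mol reaction energy in electronic energy between the minima at the two ends of the path at ωB97M-V/def2-TZVP//B3LYP-D3(BJ)/def2-SVP in the gas phase. As for the shift of this barrier, in electronic energy in the gas phase, the change from B3LYP-D3(BJ)/def2-SVP to ωB97M-V/def2-TZVP//B3LYP-D3(BJ)/def2-SVP raises the barrier, counted from the minimum at the reactant end of the path, by 4.3 kcal/mol.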